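Let us start with what stands on the board. The molecule `C[C@:6]1(c2ccccc2Cl)[CH2:2][C:8](=O)[O:4]1` is a four-membered ring of one oxygen and three carbons, with a carbonyl group in it. C6 carries a methyl group and an ortho-chlorophenyl group besides the ring oxygen O4. C2 is the methylene that links C6 to the carbonyl carbon C8. On the right of the arrow we have the alkene `[CH2:2]=[C:6](C)c1ccccc1Cl` and carbon dioxide, `O=[C:8]=[O:4]`. Reading across, C2-C8 breaks and C6-O4 breaks. C2-C6 rises to a double bond, and O4-C8 rises to a double bond.

So we have two questions for the calculation. How high is the saddle point that takes the ring to these two molecules? And what does each level in turn give for that climb and for the reaction energy of the whole step?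

The level is B3LYP-D3(BJ)/def2-SVP in the gas phase and the energies are given in electronic energy, unless something else is named; a barrier is counted from the reactant at its lowest located minimum. The saddle point and the minima on both sides are optimised at B3LYP-D3(BJ)/def2-SVP, and each other level we take up is a single point on those structures. The climb comes out as a 35.5 kcal/mol barrier in electronic energy above the reactant at its lowest located minimum at B3LYP-D3(BJ)/def2-SVP in the gas phase. For the whole step the calculation has a reaction energy of -5.7 kcal/mol in electronic energy between the separate, relaxed molecules of the two sides at B3LYP-D3(BJ)/def2-SVP in the gas phase.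

Next on our list stands B3LYP/def2-SVP. Here we write down a 36.2 kcal/mol barrier in electronic energy above the reactant at its lowest located minimum at B3LYP/def2-SVP//B3LYP-D3(BJ)/def2-SVP in the gas phase. Beside it goes a reaction energy of -10.3 kcal/mol in electronic energy between the separate, relaxed molecules of the two sides at B3LYP/def2-SVP//B3LYP-D3(BJ)/def2-SVP in the gas phase. Going from B3LYP-D3(BJ)/def2-SVP to B3LYP/def2-SVP//B3LYP-D3(BJ)/def2-SVP, in electronic energy in the gas phase, moves the barrier, counted from the reactant at its lowest located minimum, by 0.6 kcal/mol, which counts as about the same.

Now we change the basis set and take B3LYP-D3(BJ)/def2-TZVP. The climb now reads as a 32.3 kcal/mol barrier in electronic energy above the reactant at its lowest located minimum at B3LYP-D3(BJ)/def2-TZVP//B3LYP-D3(BJ)/def2-SVP in the gas phase. The whole step comes to a reaction energy of -12.1 kcal/mol in electronic energy between the separate, relaxed molecules of the two sides at B3LYP-D3(BJ)/def2-TZVP//B3LYP-D3(BJ)/def2-SVP in the gas phase. Going from B3LYP-D3(BJ)/def2-SVP to B3LYP-D3(BJ)/def2-TZVP//B3LYP-D3(BJ)/def2-SVP, in electronic energy in the gas phase, lowers the barrier, counted from the reactant at its lowest located minimum, by 3.2 kcal/mol. Outside that comparison, ωB97M-V/def2-TZVP, which benchmarks usually find more accurate, gives this step a barrier of 40.9 kcal/mol and a reaction energy of -5.4 kcal/mol on the same geometries.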